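In `O=[N+]([O-])c1ccc[c:9]2c1[c:2]([C:7](=[O:10])[O-:3])[n:8][o:1]2>>[O:10]=[C:7]=[O:3].O=[N+]([O-])c1ccc[c:9]([O-:1])c1[C:2]#[N:8]` the bonds C7-C2 and N8-O1 have to break. C7 leaves with O10 and O3 as carbon dioxide, and O3-C7 rises to a double bond. C2 and N8 end as a cyano group, and O1 stays on C9 as an oxide oxygen with the negative charge. The nitro member starts from `[O:10]=[C:7]([O-:3])[c:2]1[n:8][o:1][c:9]2cccc([N+](=O)[O-])c12`; the methyl member starts from `Cc1ccc[c:9]2[o:1][n:8][c:2]([C:7](=[O:10])[O-:3])c12` and differs from it in that group alone. The group stands on neither C2 nor C9, and on no atom next to them: its ring carbon is joined to the fusion carbon that holds C2 and C9. The exchange therefore happens further off, on the ring that bears no nitrogen. How high is the barrier with each group? How far has each breaking bond come at the transition state, and where does the step end?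

Energies are given in electronic energy at ωB97M-V/def2-TZVP//B3LYP-D3(BJ)/ma-def2-SVP (with p functions on hydrogen) in a conductor-like polarizable continuum model of acetonitrile, unless something else is named, and a barrier is counted from the reactant at its lowest located minimum; the geometries were optimised in that medium too. Between the two structures, going from the nitro member to the methyl member raises the barrier in electronic energy above the reactant at its lowest located minimum at ωB97M-V/def2-TZVP//B3LYP-D3(BJ)/ma-def2-SVP (with p functions on hydrogen) in a conductor-like polarizable continuum model of acetonitrile by 1.1 kcal/mol, from 26.5 kcal/mol to 27.6 kcal/mol.

Next come the two transition states, one for each member. The bond orders are of Wiberg's kind, in the IAO basis, at B3LYP-D3(BJ)/ma-def2-SVP (with p functions on hydrogen). The negative charge of the product stands on O1, on the ring that carries the varied group. The bond to ask about next is N8-O1. How far has it come at each saddle point? In the calculation, the share of its change in bond order that N8-O1 has made at the transition state of the nitro member, 61%, is smaller than that at the transition state of the methyl member, 67%. Within a single structure, the two breaking bonds can also be set against each other. For the methyl group, at the transition state of the methyl member, N8-O1 is further along than C7-C2. C2 is joined to the fusion carbon, and the bond to ask about now is C7-C2. How evenly do the two bonds change? On these counts, the two members are about the same in the mean share of their change in bond order that the two breaking bonds have made, the share of its change in bond order that C7-C2 has made and the synchronicity, all at the transition state. As for the place of the saddle point along the path, the transition state is central in both members.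

The step ends in carbon dioxide and the ring oxide that carries the cyano group. What energy separates the two ends of the path? Computed for the separate products, the reaction energy in electronic energy between the separate, relaxed molecules of the two sides at ωB97M-V/def2-TZVP//B3LYP-D3(BJ)/ma-def2-SVP (with p functions on hydrogen) in a conductor-like polarizable continuum model of acetonitrile for the nitro member, -25.5 kcal/mol, is lower than that for the methyl member, -23.0 kcal/mol. One further pair of barriers closes the comparison: the barrier in electronic energy above the reactant at its lowest located minimum at B3LYP-D3(BJ)/ma-def2-SVP (with p functions on hydrogen) in a conductor-like polarizable continuum model of acetonitrile for the nitro member, 20.6 kcal/mol, and that for the methyl member, 21.4 kcal/mol, are about the same.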